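In `FC(F)(F)[C:4]1=[C:2](C(F)(F)F)[C@:3]2(c3ccccc3Cl)O[C@H:8]1[CH:9]=[CH:6]2>>FC(F)(F)[C:4]#[C:2]C(F)(F)F.Clc1ccccc1-[c:3]1o[cH:8][cH:9][cH:6]1`, I can see C3-C2 and C8-C4 being cut, but which bonds are made, and what does each molecule become?

The step drawn here, read from left to right, is a retro-Diels-Alder loss of an alkyne from a 7-oxanorbornadiene to a furan. You have read the two breaking bonds correctly: C3-C2 and C8-C4 both break. The reactant is a single molecule, a six-membered carbon ring running C2, C3, C6, C9, C8, C4, with an oxygen bridge spanning C3 and C8. C3 and C8 are the bridgehead carbons, and with both bonds gone C2 and C4 make up a separate molecule. The product side holds two molecules, the alkyne and the furan. No two atoms that stand apart in the reactant are joined in the products, so what is new here is extra bonding between atoms already linked. C4-C2 rises to a triple bond in the alkyne. The furan is a five-membered ring of C3, C6, C9, C8 and the oxygen. In it, C3-C6 rises to a double bond and C9-C8 rises to a double bond, while C6-C9 drops to a single bond. As for what sits at the reacting atoms, C2 and C4 each carry a trifluoromethyl group. C3 carries a phenyl ring with a chlorine on the ring carbon next to the point of attachment. C8, C9 and C6 each carry one hydrogen.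

A single level serves throughout, B3LYP-D3(BJ)/def2-SVP in the gas phase, for geometries and harmonic frequencies too; each reaction energy is the difference between the separate, relaxed molecules of the two sides: what the product side has, less what the reactant side has; in this class one molecule becomes two. A correction of -2.4 kcal/mol leads from this step's reaction energy of 20.4 kcal/mol in electronic energy to 18.0 kcal/mol with zero-point energy. Every vibration keeps some energy even at absolute zero, its zero-point energy; two molecules made from one have fewer vibrations together than the one had. Across all classes, over 8,144 computed steps in which one molecule becomes two (none larger than 24 non-hydrogen atoms), the corrections centre on a median of -3.8 kcal/mol, with four in five between -5.0 kcal/mol and -2.4 kcal/mol; for any such step of a class not counted here: take 3.8 kcal/mol off its electronic reaction energy; margin 1.4 kcal/mol. Within the class, over 242 counted steps, the correction has its median at -3.8 kcal/mol; -4.4 kcal/mol to -3.0 kcal/mol holds four of five; this step's own correction lies over that range. With the class known, take 3.8 kcal/mol off a further step's electronic reaction energy to get the one with zero-point energy, with a margin of 0.8 kcal/mol, that range's farthest reach from its median; neither margin says how accurate a reaction energy is at this level: each measures the spread of the correction. Worked on this step, the rule by the count of molecules gives 16.6 kcal/mol; computed: 18.0 kcal/mol; 1.4 kcal/mol apart, inside the count's margin of 1.4 kcal/mol. Worked with the class's median, 20.4 kcal/mol less 3.8 kcal/mol comes to 16.6 kcal/mol, 1.4 kcal/mol from the computed 18.0 kcal/mol, outside the class's margin of 0.8 kcal/mol; of the two rules neither lands nearer.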